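The bonds at issue in `Brc1ccc[n:4]c1.Clc1ccc([C:2](=[O:7])[O:5][OH:6])cc1>>Brc1ccc[n+:4]([O-:6])c1.Clc1ccc([C:2]([OH:7])=[O:5])cc1` are N4-O6 and H6-O7, which form, and O6-H6 and O6-O5, which break. The step drawn here, read from left to right, is an oxidation of a pyridine at nitrogen to its N-oxide by a peracid. The pyridine is `Brc1ccc[n:4]c1`, a six-membered ring of five carbons and one nitrogen, with bromine on one of the carbons. N4 is that nitrogen: it is neutral, carries no hydrogen and has two ring carbons as neighbours, each of them bearing hydrogen. One of these neighbours stands between N4 and the carbon that bears bromine. The peracid is `[O:7]=[C:2]([O:5][OH:6])c1ccc(Cl)cc1`, in which a benzene ring carries chlorine on the carbon para to the one that holds C2. C2 bears O7 through a double bond and O5 through a single bond. O5 has two single bonds, one to C2 and one to O6, and O6 has H6 as its other partner. On the product side stands `[O-:6][n+:4]1cccc(Br)c1`, the oxide of the pyridine. O6 passes from O5 to N4, where it is the sole atom outside the ring attached to that nitrogen. N4 now bears a formal positive charge and O6 a formal negative charge, and the two cancel in a neutral molecule. The second product, `[O:5]=[C:2]([OH:7])c1ccc(Cl)cc1`, is a carboxylic acid. H6 passes from O6 to O7. C2-O7 drops to a single bond, and O5-C2 rises to a double bond. The geometries come from B3LYP-D3(BJ)/def2-SVP and stay the same at both levels; each reaction energy is taken between the separate, relaxed molecules of the two sides; all energies are electronic energies in the gas phase. This step's reaction energy is -25.5 kcal/mol at B3LYP-D3(BJ)/def2-SVP and -24.5 kcal/mol at B3LYP-D3(BJ)/def2-TZVP: the reaction energy shifts by +1.0 kcal/mol. Among the 58 steps counted for this class, the shift has a median of +0.9 kcal/mol, eight of ten from +0.8 kcal/mol to +1.5 kcal/mol; this step is among those counted and lies inside that span. On a further step of the class, the estimate of the reaction energy at B3LYP-D3(BJ)/def2-TZVP is the value at B3LYP-D3(BJ)/def2-SVP plus 0.9 kcal/mol, usually to within 0.6 kcal/mol (how far that span reaches from its median); the margin is on the shift between the two levels alone, not on how accurate either level is. For this step the rule yields -25.5 kcal/mol plus 0.9 kcal/mol, that is -24.6 kcal/mol, where B3LYP-D3(BJ)/def2-TZVP gives -24.5 kcal/mol; the difference, 0.1 kcal/mol, is inside the margin.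

How often such an estimate holds was counted on some computed cases of the class; for further cases it may hold less often.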